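I begin with what the forecaster had in front of it. It could see the structures, the bonds that change, the level and the medium. It could see no number from the calculation. So I read the drawing first.

The step as drawn: `CC[C@:9]1(C(=O)N(C)C)[CH2:8][C:7](=O)[O:5]1>>CC[C:9](C(=O)N(C)C)=[O:5].O=[C:7]=[CH2:8]`.

The reactant has a four-membered ring. The ring runs through C9, C8, C7 and O5. C9 bears the ethyl group and the dimethylamide group. C7 is the carbonyl carbon of the lactone, with its own oxygen outside the ring. One product keeps C9 and O5: `CC[C:9](=[O:5])C(=O)N(C)C`. The other keeps C7 and C8: `[CH2:8]=[C:7]=O`. C8-C9 breaks. O5-C7 breaks. C8-C7 rises to a double bond. C9-O5 rises to a double bond.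

As drawn, from left to right, this step is a [2+2] cycloreversion of a beta-lactone to a ketene and a carbonyl compound.

Now the forecaster's reasoning. The forecaster reasoned that the two ring bonds would break unevenly. It reasoned that opening C8-C9 would leave an enolate-like charge on the C8-C7 fragment, stabilized by the carbonyl oxygen on C7. C9 would then be a cation-like centre, helped by O5 and the ethyl group and opposed by the neighbouring amide carbonyl. The forecaster judged that opening O5-C7 would be worse, with an alkoxide on O5 and an acylium-like charge on C7. That should leave C8-C9 largely broken at the transition state and O5-C7 only modestly stretched. The forecaster reasoned that two strong bonds would weaken at once, and that the ring would repay its energy only in part at that point. It expected a high barrier. It concluded that the transition state would be central overall, with one bond largely broken and the other only beginning.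

I go to the calculation now, and to the path as a whole. Along the path the bonds change in one stage. The saddle point on that path has a single imaginary frequency of 515i cm-1. What moves in that mode? Of the stretching of the two breaking bonds in the imaginary mode, C8-C9 makes up 34%. Of the stretching of the two breaking bonds in the imaginary mode, O5-C7 makes up 66%.

I take the ring bonds one at a time, beginning with the one between the two carbons. The reactant end has a C8-C9 distance of 1.54 Å at the reactant end of the path. The optimised saddle point has a C8-C9 distance of 2.29 Å at the transition state. The forecast of 2.18 Å for C8-C9 was 0.11 Å too short, which counts as a hit.

Next comes the ring bond to oxygen. The reactant end has an O5-C7 distance of 1.38 Å at the reactant end of the path. The saddle point has an O5-C7 distance of 1.75 Å at the transition state. The forecast of 1.72 Å for O5-C7 was 0.03 Å too short, which counts as a hit.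

Lengths are one measure. Electrons give me another. The bond orders are of Wiberg's kind, in the IAO basis and the charges are IAO charges, at B3LYP-D3(BJ)/def2-SVP. The optimised structure has a bond order of 0.33 for C8-C9 at the transition state and a bond order of 0.46 for O5-C7. The two remaining bonds on my list show a bond order of 1.37 for C8-C7 and a bond order of 1.32 for C9-O5.

Where does that put the saddle point on the way to products? C8-C9 has covered 66% of the way to its product bond order. O5-C7 has covered 55% of the way to its product bond order. On average the two breaking bonds stand at 61% of their change in bond order. The blind forecast that the transition state would be central does not hold: this is a late transition state.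

Now the cost. Energies are given in enthalpy at ωB97M-V/def2-TZVP//B3LYP-D3(BJ)/def2-SVP in the gas phase, unless something else is named, and a barrier is counted from the minimum at the reactant end of the path. I begin with the two ends of the path, which are set apart by a reaction energy of 25.0 kcal/mol in enthalpy between the minima at the two ends of the path at ωB97M-V/def2-TZVP//B3LYP-D3(BJ)/def2-SVP in the gas phase.

Does a surrounding medium touch the barrier? Going from the gas phase to the SMD (solvation model based on density) continuum model of acetonitrile at B3LYP-D3(BJ)/def2-SVP, in electronic energy, raises the barrier, counted from the reactant at its lowest located minimum, by 2.2 kcal/mol. Going from the gas phase to the SMD (solvation model based on density) continuum model of toluene at B3LYP-D3(BJ)/def2-SVP, in electronic energy, raises the barrier, counted from the reactant at its lowest located minimum, by 1.1 kcal/mol.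

Last comes the barrier itself. The barrier in enthalpy above the minimum at the reactant end of the path in the gas phase, always with the saddle point and the minima on both sides as optimised at B3LYP-D3(BJ)/def2-SVP, comes to 50.9 kcal/mol at B3LYP-D3(BJ)/def2-SVP, 50.4 kcal/mol at B3LYP-D3(BJ)/6-31G(d), 56.3 kcal/mol at M06-2X/6-311+G(d,p), 58.1 kcal/mol at ωB97X-D/def2-TZVP and 56.4 kcal/mol at ωB97M-V/def2-TZVP. The blind forecast of 44.0 kcal/mol for the barrier in enthalpy above the minimum at the reactant end of the path at ωB97M-V/def2-TZVP//B3LYP-D3(BJ)/def2-SVP in the gas phase was 12.4 kcal/mol too low.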